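Start with the drawn lactone `O=[C:8]1[CH2:5][CH:9]=[CH:3][C@@H:2](C(F)(F)F)[O:4]1`. It is a six-membered ring. C2 carries the trifluoromethyl group and is joined to the ring oxygen O4. O4 is joined to the carbonyl carbon C8, and C8 to the methylene carbon C5. Between C5 and C2 lies the ring alkene, drawn between C9 and C3. The products are carbon dioxide, `O=[C:8]=[O:4]`, and a diene with the trifluoromethyl group at one end, `[CH2:5]=[CH:9]/[CH:3]=[CH:2]\C(F)(F)F`. To get there, C5-C8 breaks and C2-O4 breaks. C5-C9 rises to a double bond, and C3-C2 rises to a double bond as well. C9-C3 drops to a single bond, and O4-C8 rises to a double bond, which makes the second carbonyl of carbon dioxide.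

How high should the hill be? The forecaster pictured a six-electron ring fragmentation in which both single bonds give way in one event. It reasoned that the trifluoromethyl group would make positive charge at C2 costly, and that this should push the barrier up somewhat against a plain lactone. The forecaster judged that the main cost would be the loss of two single bonds at once, so it expected a climb that calls for real heating and no worse. For the energy balance, the forecaster argued that a very stable carbon dioxide and a conjugated diene should pay back the two lost single bonds, so that the step would release some energy.

Now to the computed values, where energies are given in electronic energy at ωB97M-V/def2-TZVP//B3LYP-D3(BJ)/def2-SVP in the gas phase, unless something else is named, and a barrier is counted from the reactant at its lowest located minimum. For this saddle point the calculation finds a barrier of 57.4 kcal/mol in electronic energy above the reactant at its lowest located minimum at ωB97M-V/def2-TZVP//B3LYP-D3(BJ)/def2-SVP in the gas phase. The blind forecast of 36.0 kcal/mol for the barrier in electronic energy above the reactant at its lowest located minimum at ωB97M-V/def2-TZVP//B3LYP-D3(BJ)/def2-SVP in the gas phase lies 21.4 kcal/mol under the calculated value. On the balance between lactone and fragments, the blind forecast of -8.0 kcal/mol for the reaction energy in electronic energy between the separate, relaxed molecules of the two sides at ωB97M-V/def2-TZVP//B3LYP-D3(BJ)/def2-SVP in the gas phase lies 11.4 kcal/mol under the calculated value.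

That barrier is one of several that can be quoted for the same saddle point. Counting from the end of the reaction path itself yields a barrier of 57.4 kcal/mol in electronic energy above the minimum at the reactant end of the path at ωB97M-V/def2-TZVP//B3LYP-D3(BJ)/def2-SVP in the gas phase. The method is the next thing to vary: with the saddle point and the minima on both sides kept as optimised at B3LYP-D3(BJ)/def2-SVP, the barrier in electronic energy above the reactant at its lowest located minimum in the gas phase comes to 49.4 kcal/mol at B3LYP-D3(BJ)/def2-SVP, 48.2 kcal/mol at B3LYP-D3(BJ)/6-31G(d), 57.4 kcal/mol at M06-2X/6-311+G(d,p) and 57.4 kcal/mol at ωB97M-V/def2-TZVP. Set against the method of the geometry, going from B3LYP-D3(BJ)/def2-SVP to M06-2X/6-311+G(d,p)//B3LYP-D3(BJ)/def2-SVP, in electronic energy in the gas phase, raises the barrier, counted from the reactant at its lowest located minimum, by 8.0 kcal/mol. With the other small basis, going from B3LYP-D3(BJ)/def2-SVP to B3LYP-D3(BJ)/6-31G(d)//B3LYP-D3(BJ)/def2-SVP, in electronic energy in the gas phase, lowers the barrier, counted from the reactant at its lowest located minimum, by 1.2 kcal/mol. The surroundings come last. For a polar medium, going from the gas phase to the SMD (solvation model based on density) continuum model of acetonitrile at B3LYP-D3(BJ)/def2-SVP, in electronic energy, moves the barrier, counted from the reactant at its lowest located minimum, by 0.6 kcal/mol, which counts as about the same. For an unpolar one, going from the gas phase to the SMD (solvation model based on density) continuum model of toluene at B3LYP-D3(BJ)/def2-SVP, in electronic energy, moves the barrier, counted from the reactant at its lowest located minimum, by 0.1 kcal/mol, which counts as about the same.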